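`C[C:4]#[CH:2].C1CC1[S:1][OH:6]>>C/[CH:4]=[CH:2]/[S@:1](C1CC1)=[O:6]`

`C[C:4]#[CH:2].c1cncc([S:1][OH:6])c1>>C/[CH:4]=[CH:2]/[S@@:1](c1cccnc1)=[O:6]`

The two reactions shown share their class: either one, taken from left to right as drawn, is a syn addition of a sulfenic acid to an alkyne over five centres, giving the vinyl sulfoxide.

A single group differs between the two structures: the cyclopropyl member has a three-membered carbon ring on S1, and the 3-pyridyl member has a six-membered ring of five carbons and one nitrogen, bonded to S1 through a ring carbon with one further ring carbon between it and the nitrogen. The left-hand side of each member holds two molecules. One is propyne, in which C4 carries the methyl group and C2 the terminal hydrogen, with C4-C2 drawn as a triple bond. The other is the member's sulfenic acid, in which S1 bears the changed group and O6, and O6 bears H6. The right-hand side holds one molecule, the vinyl sulfoxide. Two bonds stand there that the left-hand side lacks: C4-H6 and C2-S1. O6-H6 is gone. C4-C2 is drawn as a double bond, and O6 is doubly bonded to S1. The changed group sits directly on S1, an atom whose bonds change, in the sulfenic acid and in the vinyl sulfoxide alike.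

For both members the reaction energy is taken between the separate, relaxed molecules of the two sides, right-hand side less left-hand side; reactants and products keep their gas-phase structures, and the solvent model is applied to these in a single-point calculation; the four reaction energies are electronic energies, computed at B3LYP-D3(BJ)/def2-SVP; lower means further towards the negative; at 1.0 kcal/mol or less apart, two reaction energies are too close to call. The cyclopropyl member has a reaction energy of -26.3 kcal/mol in the gas phase, the 3-pyridyl member one of -23.0 kcal/mol; the two differ by 3.3 kcal/mol, with the cyclopropyl member the lower. The cyclopropyl member's reaction energy in a conductor-like polarizable continuum model of toluene amounts to -25.4 kcal/mol, the 3-pyridyl member's to -21.9 kcal/mol; the cyclopropyl member's reaction energy is the lower of the two, by 3.5 kcal/mol. Run the 3-pyridyl member's reaction forwards and the cyclopropyl member's backwards, on paper: the energy of that exchange is the 3-pyridyl member's reaction energy less the cyclopropyl member's. From the gas phase to the conductor-like model of toluene, +0.9 kcal/mol is the shift of the cyclopropyl member's reaction energy and +1.1 kcal/mol that of the 3-pyridyl member's; the difference reads +3.3 kcal/mol in the gas phase and +3.5 kcal/mol in the conductor-like model of toluene and so changes by 0.2 kcal/mol. Within the class (279 counted pairs from 200 reactions), a pair's difference changes by a median of 0.3 kcal/mol, against 0.6 kcal/mol for a reaction energy alone, both as sizes; in eight pairs out of ten the change is 0.5 kcal/mol or less; a lower member is named in the gas phase in 191 pairs; in the conductor-like model of toluene that member stays lower in 181, gives way in none, and the call is too close in 10; this pair was itself counted for the class. If a further pair from the class is to be judged, take the difference in the conductor-like model of toluene to be its value in the gas phase: within 0.5 kcal/mol of that value eight times out of ten; the ranking is kept in 181 of 191 ranked pairs; one reaction energy alone shifts by 0.6 kcal/mol in the median, at least double the 0.3 kcal/mol of a difference; the counts compare one setting with the other and give no verdict on the continuum model. Held against that rule, this pair's difference changes by 0.2 kcal/mol, within the rule's 0.5 kcal/mol; in the gas phase as in the conductor-like model of toluene, the lower reaction energy belongs to the cyclopropyl member.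

How often such an estimate holds was counted on some computed cases of the class; for further cases it may hold less often.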